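`C[C@@]1(C(F)(F)F)C[C@@H:3]2[N:2]=[N:6][C@@:5]1(C)[N:4]=[N:8]2`

What sits where? C5 carries a methyl group and is bonded to N4 and N6. Next to C5 stands a quaternary carbon with a methyl group and the trifluoromethyl group. C3 carries one hydrogen and is bonded to N2 and N8. A methylene links C3 to that quaternary carbon. N2 and N6 form one nitrogen bridge between C3 and C5. N4 and N8 form the other. Both pairs are drawn with a double bond.

I write the step down: `C[C@@]1(C(F)(F)F)C[C@@H:3]2[N:2]=[N:6][C@@:5]1(C)[N:4]=[N:8]2>>C[C@@]1(C(F)(F)F)C[CH:3]=[N:2][N:6]=[C:5]1C.[N:8]#[N:4]`.

As drawn, from left to right, this step is a retro-Diels-Alder loss of dinitrogen from the bicyclic adduct of an azine and an alkene.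

I read off the changes. Two bonds break: C5-N4 and N8-C3. N4 and N8 leave as dinitrogen. N4-N8 rises to a triple bond. C5-N6 and C3-N2 each rise to a double bond. N2-N6 drops to a single bond.

What could one foresee from that? The forecaster reasoned that the departing dinitrogen and the new conjugated ring would make the step strongly downhill. The forecaster concluded that the transition state should therefore be early. The forecaster argued that the extra substitution at C5 would weaken C5-N4 and that C5-N4 should stretch ahead of N8-C3. The forecaster pictured both bonds breaking in one stage with no intermediate. The forecaster reasoned that the new conjugation would already be partly present at the transition state and that it should lower the barrier.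

I note all that and go to the path. Barriers are counted from the minimum at the reactant end of the path; unless something else is named they are given in electronic energy, in the gas phase, at B3LYP-D3(BJ)/def2-SVP. Bond orders are Wiberg bond orders in the IAO basis.

C5 and C3 are the atoms I watch, and at 4% of the stretch of the path in which the bonds change the electronic energy at B3LYP-D3(BJ)/def2-SVP in the gas phase is 2.5 kcal/mol above the minimum at the reactant end of the path, with C5-N4 at 1.59 Å (bond order 0.86), N8-C3 at 1.54 Å (0.90).

Where does the transition state lie? The transition state comes at 29% of the stretch of the path in which the bonds change.

The blind forecast that the transition state would be early does not hold: the two breaking bonds have made 42% of their change in bond order at the transition state, on average: by that measure (under 40% early, over 60% late) it is central; where it lies on the way, in per cent of the stretch, is another measure.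

How high is the climb? The calculation gives a 12.0 kcal/mol barrier in electronic energy above the minimum at the reactant end of the path at ωB97M-V/def2-TZVP//B3LYP-D3(BJ)/def2-SVP in the gas phase. The path itself has a 9.2 kcal/mol barrier in electronic energy above the minimum at the reactant end of the path at B3LYP-D3(BJ)/def2-SVP in the gas phase. The blind forecast of 20.0 kcal/mol for the barrier in electronic energy above the minimum at the reactant end of the path at B3LYP-D3(BJ)/def2-SVP in the gas phase was 10.8 kcal/mol too high.

Do C5-N4 and N8-C3 change one after the other? The blind forecast that C5-N4 would change before N8-C3 along the path stays open: the calculation does not settle it.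

How many stages does the path have? The forecast that the path would run in one stage holds: the path runs in one stage.

I go on to C5-N4 and N8-C3 once more, and at 96% of the stretch of the path in which the bonds change the electronic energy at B3LYP-D3(BJ)/def2-SVP in the gas phase is 19.6 kcal/mol below the minimum at the reactant end of the path, with C5-N4 at 2.41 Å (bond order 0.06), N8-C3 at 2.47 Å (0.05).

At 96% of that stretch the path is not yet at its end: the energy there lies 17.0 kcal/mol above the minimum at the product end of the path. The step has a -36.6 kcal/mol reaction energy in electronic energy between the minima at the two ends of the path at B3LYP-D3(BJ)/def2-SVP in the gas phase.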